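The question: in `C[C@@H:9](O)[C@:8](N)(O)[C:1](=O)O>>C/[C:9](O)=[C:8](\N)O.O=[CH:1]O`, which bonds change, and how far does the barrier of this step depend on the kind of calculation? C8 carries an amino group, a hydroxyl group and the carboxyl carbon C1; next to it, C9 carries a methyl group, a hydroxyl group and H9. Sorted by what happens to the bonds, this step stands with steps that start from one molecule, from two public data sets, recomputed alike, in which likewise a carbon-hydrogen bond forms, a carbon-carbon bond breaks, a carbon-hydrogen bond breaks and a carbon-carbon single bond becomes a double bond. In the steps of one class the same bonds change and the same ones share an atom; the members have at most 10 non-hydrogen atoms. The reactant `C[C@@H:9](O)[C@:8](N)(O)[C:1](=O)O` is a carboxylic acid with a chain of four carbons, and C8 and C9 are its two stereocentres as drawn. No atom carries a formal charge in any of the three structures. One molecule gives two. The C9-H9 bond breaks and the C1-H9 bond forms, which places H9 on the carboxyl carbon. The C8-C1 bond breaks in the same step, and this separates the carboxyl carbon from the chain. The C8-C9 bond rises to a double bond. At the saddle point, C1, C8, C9 and H9 form a ring of four atoms. The products are `C/[C:9](O)=[C:8](\N)O`, an alkene in which C8 now bears its amino and hydroxyl groups on the new double bond, with the amino group cis to the methyl group on C9, and `O=[CH:1]O`, formic acid, in which C1 now bears the former H9. Geometries from B3LYP-D3(BJ)/def2-SVP; on them electronic energies in the gas phase, barriers from the minimum at the reactant end of the path. At B3LYP-D3(BJ)/def2-SVP this step's barrier is 61.2 kcal/mol, at ωB97M-V/def2-TZVP 65.0 kcal/mol: a move by +3.8 kcal/mol. That move has a median of +2.7 kcal/mol in its class (309 steps computed alike) and runs from +0.1 kcal/mol to +5.4 kcal/mol in eight of ten: this step lies inside that span. The barrier at ωB97M-V/def2-TZVP of a next step computed alike is estimated by its barrier at B3LYP-D3(BJ)/def2-SVP with the class's median added, give or take 2.7 kcal/mol: eight of ten or more of the counted steps lay inside. Taken as it is, this step's barrier at B3LYP-D3(BJ)/def2-SVP misses the one at ωB97M-V/def2-TZVP by 3.8 kcal/mol; the class's median added gives a sum of 63.9 kcal/mol, 1.1 kcal/mol away: within the allowance. This step belongs to the 309 steps counted.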